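`C/[N:4]=[N+:3](\C)[N-:7]C(=O)C(F)(F)F.CO[C:6]#[C:9]C`

Bonds to make: N4-C9 forms and N7-C6 forms. Bonds that lose order as drawn: N4-N3 drops to a single bond, and C9-C6 drops to a double bond. Nothing breaks outright, and every atom of the two molecules stays in the product. The whole change, with labels: `C/[N:4]=[N+:3](\C)[N-:7]C(=O)C(F)(F)F.CO[C:6]#[C:9]C>>CO[C:6]1=[C:9](C)[N:4](C)[N:3](C)[N:7]1C(=O)C(F)(F)F`.

Now the molecules, one at a time. The nitrogen molecule is `C/[N:4]=[N+:3](\C)[N-:7]C(=O)C(F)(F)F`, an open chain of three nitrogens, with N3 in the middle. N4 is one end of the chain and carries a methyl group. It is joined by the drawn double bond to N3, which carries the formal positive charge and a methyl group of its own. N7 is the other end, with the formal negative charge, and it carries the trifluoroacetyl group: a carbonyl carbon attached straight to N7, with the trifluoromethyl group on the far side of that carbonyl.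

The other molecule is `CO[C:6]#[C:9]C`, a carbon-carbon triple bond with two different substituents. C6 carries a methoxy group through its oxygen, and C9 carries a methyl group.

Pairing the ends as labelled: the methyl-bearing nitrogen N4 meets the methyl-bearing carbon C9, and the acylated nitrogen N7 meets the methoxy-bearing carbon C6. The reacting atoms make a ring of five atoms at the transition state.

The product is `CO[C:6]1=[C:9](C)[N:4](C)[N:3](C)[N:7]1C(=O)C(F)(F)F`. Going round its five-membered ring: C6, C9, N4, N3, N7, and back to C6. The formal charges are gone. The one double bond left in the ring joins the two carbons. Every group stays on its atom: methoxy on C6, methyl on C9, methyl on N4, methyl on N3, and trifluoroacetyl on N7, so the ring carries five substituents, one per ring atom.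

A card of this reaction's class is counted over 36 reactions that we have computed ourselves, each with a path that joins its two ends; each is, as drawn, a 1,3-dipolar cycloaddition of an azimine to an alkyne; all of them pair an azimine with an internal alkyne or ethyne; this reaction, of which the same holds, is not among them. Energies are electronic energies at ωB97M-V/def2-TZVP//B3LYP-D3(BJ)/def2-SVP in the gas phase; a barrier counts from the separated molecules. The card's barriers have a median of 13.7 kcal/mol, which is the card's estimate for this reaction; eight of ten lie between 8.0 kcal/mol and 21.5 kcal/mol. How far such an estimate carries, the members show: left out in turn and given the median of the others, they are missed by 3.5 kcal/mol on the mean; for 53% of them the estimate lies within two kcal/mol. Calculated, this reaction's barrier is 12.6 kcal/mol. That lies inside the span of the card's middle eight tenths. The estimate is 1.1 kcal/mol too high; this miss is smaller than the card's mean error, 3.5 kcal/mol. At the saddle point, N4-C9 measures 2.08 Å to 2.20 Å in eight of ten of the card's reactions; the estimate, their median, is 2.16 Å, the calculated length 2.12 Å, 0.04 Å apart; N7-C6 measures 2.12 Å to 2.22 Å in eight of ten of the card's reactions; the estimate, their median, is 2.19 Å, the calculated length 2.34 Å, 0.15 Å apart. In the calculation N7-C6 is the longer of the two forming bonds; the estimate has them equally long to within 0.03 Å. The saddle point is early, judged by how far the bond changes have come.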